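Question: for the step `c1c(c([c:5]c(c1)C1CCCC1)N(C(=O)c1cnccc1)C[CH:1]=[CH2:7])N>>C1CC(c2[c:5]3c(N(C[C@@H:1]3[CH2:7])C(=O)c3cnccc3)c(cc2)N)CC1`, how long is the forming bond at the saddle point and how high does the barrier lie?

C5 is the ring carbon with the open valence. It stands between the ring carbon that bears the cyclopentyl group and the ring carbon that bears the amide nitrogen, and the amino group sits on the next ring carbon beyond that one. The amide nitrogen also carries a carbonyl group with a pyridine ring, and the allyl group through its methylene. C1 is the inner alkene carbon and C7 the terminal one. C1-C5 forms, and C7-C1 turns into a single bond, with the open valence on C7 in the product.

What happens here is an attack of an aryl radical on an allyl group that closes a five-membered ring.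

The forecaster reasoned that the aryl radical would be highly reactive because its unpaired electron lay in an in-plane orbital. It reasoned that a strong carbon-carbon bond would form at the cost of only the alkene pi bond. The forecaster inferred that the transition state should come early, with the forming bond long. The forecaster thought the short tether would add some cost. Freezing the rotors of the allyl chain should cost some free energy too. The forecaster expected a low barrier.

The computed geometry has C1-C5 measuring 2.35 Å at the saddle point and C7-C1 measuring 1.34 Å in the transition structure. The forecast of 2.32 Å for C1-C5 lay 0.03 Å too short. The alkene bond appears with C7-C1 of length 1.33 Å at the reactant end of the path. The product side has C7-C1 of length 1.48 Å at the product end of the path and C1-C5 measuring 1.52 Å in the path's last minimum.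

For the energies, counting starts at the starting minimum, in gas-phase free energy (298 K and 1 atm, low modes after Grimme). The source of both energies and geometries is OrbMol v2 (a neural network potential).

The computation returns a barrier that comes to 2.1 kcal/mol. The blind guess of 6.0 kcal/mol for the barrier ended up 3.9 kcal/mol too high. The computed balance of the step is a reaction energy of -34.4 kcal/mol between the two end minima. The path began from one initial conformer. The potential imitates ωB97M-V in def2-TZVPD.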